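Rings first, then your question of how this amide turns. The molecule is `[NH:2]([c:1]1[c:3](cc(cn1)N1CCN(C)CC1)N1CCC(C)CC1)[C:7](c1[o:6]c(C#N)cc1)=[O:5]`, and its centre is a pyridine. C1, beside the ring nitrogen, bears the amide nitrogen N2. Its neighbour C3 bears a piperidine through the piperidine nitrogen, with a methyl group on the opposite side of that ring. Across the pyridine from C1 sits a piperazine, joined through a nitrogen and carrying a methyl group on its other nitrogen. N2 holds H2 and is bonded to the carbonyl carbon C7, which carries O5 and a furan. The furan's ring oxygen O6 lies beside the point of attachment, and the carbon on the far side of O6 bears a nitrile.

What happens here is a turn about the bond from carbon to nitrogen of an N-aryl amide. C7 brings O5 and the furan to the moving part, while N2 brings C1 and H2. The source of the energies and geometries is OrbMol v2, a neural network potential. The drawing leaves several questions open. Which atoms guard the side of O5? How far does C7-N2 stretch, and does C7-O5 respond? Does N2 fold? How far does H2 travel from O6? Does the pyridine stay still? What does the turn cost?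

The side of O5 is held by C1 in the form it leaves and by H2 in the form it reaches. In the form it leaves the torsion angle O5-C7-N2-H2 is about -165°, at the saddle point 74°, in the form it reaches about 5°. The torsion angle O5-C7-N2-C1 is about -10° in the form it leaves, -56° at the saddle and about -155° in the form it reaches. At the transition state C1 and H2 straddle the carbonyl plane and lean toward O5. C7-N2 passes from 1.36 Å in the form it leaves to 1.43 Å at the saddle point and to 1.36 Å in the form it reaches. C7-O5 runs from 1.22 Å in the form it leaves to 1.20 Å in the transition structure and to 1.22 Å in the form it reaches. The angle sum at N2 reads about 340° in the transition structure, against 356° in the form it leaves and 358° in the form it reaches. OrbMol v2 imitates ωB97M-V with def2-TZVPD. The distance H2···O6 passes from 2.3 Å through 3.3 Å at the transition state to 3.8 Å. C1-N2 turns as well on the way: the twist about C1-N2 (zero when flat) is about 55° in the form it leaves, about 30° at the saddle and about 30° in the form it reaches.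

Barriers start from the first minimum, in gas-phase electronic energy. The turn takes a climb of 15.1 kcal/mol to the saddle point. The barrier belongs to one initial conformer. The step ends 2.2 kcal/mol above its start, and the molecule then faces a return barrier of 12.9 kcal/mol. Only one of the two paths over the top was calculated.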